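Notes to self on the ring opening of `CN1C[C:8]2(C)[CH:3]=[N:1][CH:6]12`. Start with the bonds. C8-C6 breaks; it is the bond shared by the two fused rings. C8-C3 rises to a double bond, C3-N1 drops to a single bond, and C6-N1 rises to a double bond. Nothing new forms between atoms that were unbonded.

Reading the reactant as drawn: C8 carries a methyl group and is joined to C3, to C6 and to a ring methylene. C3 is doubly bonded to N1, and N1 is singly bonded to C6. So C8, C3, N1 and C6 make a four-membered ring in the reactant. C6 also carries the methylated nitrogen, which leads through the methylene back to C8, so a second four-membered ring shares the C8-C6 edge. Take that edge away and both small rings merge into one six-membered ring, `CN1C[C:8](C)=[CH:3][N:1]=[CH:6]1`. In it the two double bonds sit on either side of the C3-N1 bond. The whole change as one line: `CN1C[C:8]2(C)[CH:3]=[N:1][CH:6]12>>CN1C[C:8](C)=[CH:3][N:1]=[CH:6]1`.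

At the saddle point the reacting atoms form a ring of four atoms, the same four labelled atoms C8, C3, N1 and C6.

Bookkeeping on the method. The saddle point and the minima on both sides were optimised at B3LYP-D3(BJ)/def2-SVP in the gas phase. Every other level is a single point on those structures.

Questions to keep open while reading on. How high is the climb to open this bond? How much energy is set free between the two minima? By how much does each number move when the level changes?

Convention for what comes next: energies are given in electronic energy at B3LYP-D3(BJ)/def2-SVP in the gas phase, unless something else is named, and a barrier is counted from the minimum at the reactant end of the path.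

For the geometry's own level the calculation gives a 21.9 kcal/mol barrier in electronic energy above the minimum at the reactant end of the path at B3LYP-D3(BJ)/def2-SVP in the gas phase. For the step from end to end it gives a -51.9 kcal/mol reaction energy in electronic energy between the minima at the two ends of the path at B3LYP-D3(BJ)/def2-SVP in the gas phase.

Next, the same name with the dispersion term left off. The calculation gives a 21.8 kcal/mol barrier in electronic energy above the minimum at the reactant end of the path at B3LYP/def2-SVP//B3LYP-D3(BJ)/def2-SVP in the gas phase. As for the shift, in electronic energy in the gas phase, the change from B3LYP-D3(BJ)/def2-SVP to B3LYP/def2-SVP//B3LYP-D3(BJ)/def2-SVP moves the barrier, counted from the minimum at the reactant end of the path, by 0.0 kcal/mol, which counts as about the same. The step from end to end comes out as a -51.5 kcal/mol reaction energy in electronic energy between the minima at the two ends of the path at B3LYP/def2-SVP//B3LYP-D3(BJ)/def2-SVP in the gas phase.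

Now to the two levels with the other basis set. The calculation gives a 24.1 kcal/mol barrier in electronic energy above the minimum at the reactant end of the path at M06-2X/def2-TZVP//B3LYP-D3(BJ)/def2-SVP in the gas phase. Against the geometry's own level, in electronic energy in the gas phase, the change from B3LYP-D3(BJ)/def2-SVP to M06-2X/def2-TZVP//B3LYP-D3(BJ)/def2-SVP raises the barrier, counted from the minimum at the reactant end of the path, by 2.3 kcal/mol. For the two minima it gives a -48.2 kcal/mol reaction energy in electronic energy between the minima at the two ends of the path at M06-2X/def2-TZVP//B3LYP-D3(BJ)/def2-SVP in the gas phase.

The remaining level on my list closes the notes. The calculation gives a 25.0 kcal/mol barrier in electronic energy above the minimum at the reactant end of the path at ωB97M-V/def2-TZVP//B3LYP-D3(BJ)/def2-SVP in the gas phase. Here too I note the shift: in electronic energy in the gas phase, the change from B3LYP-D3(BJ)/def2-SVP to ωB97M-V/def2-TZVP//B3LYP-D3(BJ)/def2-SVP raises the barrier, counted from the minimum at the reactant end of the path, by 3.1 kcal/mol. For the two minima the calculation gives a -44.4 kcal/mol reaction energy in electronic energy between the minima at the two ends of the path at ωB97M-V/def2-TZVP//B3LYP-D3(BJ)/def2-SVP in the gas phase.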